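The forecaster could see the two drawn structures, the list of bonds that change, and the setting of the calculation. It could see no energy, no length and no bond order.

What do the structures say? The reactant is `N[CH:5](O)[C:9](O)(C[CH:4]=[O:6])[OH:7]` and the product is `N[CH:5](O)[CH:4](C[C:9](O)=[O:7])[OH:6]`. C5 carries an amino group and a hydroxyl group. C9 carries two hydroxyl groups, one of them O7 with H7. C4 and O6 make up the aldehyde group, one methylene away from C9. C5-C9 breaks and C5-C4 forms, while O7-H7 breaks and O6-H7 forms. The carbon-oxygen bond C9-O7 rises to a double bond, and C4-O6 drops to a single bond. The reacting atoms C5, C9, O7, H7, O6 and C4 form a ring of six atoms.

How did the forecast run? The forecaster reasoned that the amino and hydroxyl groups on C5 would feed electron density into the departing carbon and make the old bond cheaper to loosen. It still expected a costly step, since a carbon migration coupled to a proton transfer should demand much reorganisation of bonds within the ring. The forecaster pictured C5-C9 as clearly stretched at the saddle point. It expected the proton to sit roughly midway between the two oxygens. The forecaster judged that an energy-releasing step and a lagging new carbon-carbon bond would be balanced by the stretching of the old one, so it guessed a central transition state.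

How high is the barrier? One convention comes before any energy: what follows is electronic energy at ωB97M-V/def2-TZVP on geometries from B3LYP-D3(BJ)/def2-SVP in the gas phase wherever nothing else is named, with each barrier counted from the minimum at the reactant end of the path. On that footing the migration of C5 costs a 64.9 kcal/mol barrier in electronic energy above the minimum at the reactant end of the path at ωB97M-V/def2-TZVP//B3LYP-D3(BJ)/def2-SVP in the gas phase. The blind forecast of 44.0 kcal/mol for the barrier in electronic energy above the minimum at the reactant end of the path at ωB97M-V/def2-TZVP//B3LYP-D3(BJ)/def2-SVP in the gas phase came out 20.9 kcal/mol too low.

Where are the carbon atoms at the saddle point? The optimised reactant has C5-C9 at 1.56 Å at the reactant end of the path. At the top of the path the calculation finds C5-C9 at 2.33 Å at the transition state, with C5-C4 at 2.36 Å. On the old carbon-carbon bond, the forecast of 2.10 Å for C5-C9 came out 0.23 Å too short.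

Where is the proton? It starts with O7-H7 at 0.98 Å at the reactant end of the path. The saddle point shows O7-H7 at 1.03 Å at the transition state and O6-H7 at 1.57 Å. The forecast of 1.25 Å for O6-H7 came out 0.32 Å too short.

How far have the bonds come? A word on terms: by bond order is meant the Wiberg bond order in the IAO basis, by charge the IAO charge, at B3LYP-D3(BJ)/def2-SVP. In the carbon part of the ring, C5-C9 has made 70% of its change in bond order at the transition state, and C5-C4 has made 29% of its change in bond order. In the proton part, O7-H7 has made 17% of its change in bond order, and O6-H7 has made 15% of its change in bond order. Over the whole ring, the four forming and breaking bonds have made 33% of their change in bond order on average. As to the place of the saddle point on the path, the blind forecast that the transition state would be central does not hold: this is an early transition state.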